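In `COC1C[O:1][CH2:8]1>>CO[C@@H]1C[O+:1]=[C-:8]1.[H][H]` the bonds to be made and broken are three: H8a-H8b forms, while C8-H8a and C8-H8b break. By its class are meant the steps of two public data sets, computed anew, that share its pattern of bonds formed, broken and changed in order between the same elements. The reactant `COC1C[O:1][CH2:8]1` is an oxetane, a saturated four-membered ring of one oxygen and three carbons, and a methoxy group stands on the ring carbon opposite the oxygen. O1 is that ring oxygen, with single bonds to C8 and to the unlabelled ring methylene carbon. C8 is the other ring methylene carbon: it bears H8a and H8b, and its two remaining single bonds run to O1 and to the carbon with the methoxy group. Both hydrogens that take part stand on one carbon, and the labelled neighbour of that carbon is the ring oxygen. The step has one reactant and two products, and every bond that breaks lies at C8. The methoxy group and the two other ring carbons carry no labels and change none of their bonds. H8a and H8b leave as the hydrogen molecule `[H][H]`. What remains is `CO[C@@H]1C[O+:1]=[C-:8]1`, still a four-membered ring: C8-O1 rises to a double bond, C8 bears no hydrogen and a formal negative charge, and O1 bears a formal positive charge. The carbon with the methoxy group is drawn there with a defined configuration. At the saddle point C8, H8a and H8b form a ring of three atoms, and C8-O1 lies outside it. Geometries from B3LYP-D3(BJ)/def2-SVP; on them electronic energies in the gas phase, barriers from the minimum at the reactant end of the path. From M06-2X/def2-TZVP to ωB97M-V/def2-TZVP this step's barrier goes from 94.6 kcal/mol to 91.7 kcal/mol: by -2.9 kcal/mol. Eight of ten of the 75 steps of its class computed alike show a move between -3.0 kcal/mol and -2.5 kcal/mol, with a median of -2.8 kcal/mol: this step lies inside that span. A next step of this class computed alike: its barrier at M06-2X/def2-TZVP plus the class's median, give or take 0.3 kcal/mol, is what to expect at ωB97M-V/def2-TZVP: it held in eight of ten or more of these steps. For this step the sum is 91.8 kcal/mol and the barrier at ωB97M-V/def2-TZVP 91.7 kcal/mol: 0.1 kcal/mol apart, within the allowance; without the median added the miss is 2.9 kcal/mol; this step is one of the 75 steps counted.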